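`COC(=O)Oc1cccc[c:9]1[O:5]/[C:8](C)=[N:6]/C>>COC(=O)Oc1cccc[c:9]1[N:6](C)[C:8](C)=[O:5]`

`CCC(=O)c1cccc[c:9]1[O:5]/[C:8](C)=[N:6]/C>>CCC(=O)c1cccc[c:9]1[N:6](C)[C:8](C)=[O:5]`

Taken from left to right as drawn, each of the two reactions is a Chapman rearrangement.

One group is swapped between the two structures: where the methoxycarbonyloxy member has a methoxycarbonyloxy group on its benzene ring, the propanoyl member has a propanoyl group. On the left-hand side of each reaction, ring carbon C9 carries O5; O5 is joined to C8, which bears a methyl group and a double bond to N6, and N6 bears a methyl group of its own. On the right-hand side, C9 carries N6; N6 holds its methyl group and C8, and C8 is the carbonyl carbon of an acetyl group with O5 as its oxygen. The product is a tertiary amide. The new bond is C9-N6, and the bond that is gone is C9-O5. O5-C8 rises to a double bond, and C8-N6 drops to a single bond.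

The changed group sits on the ring carbon next to C9 on both sides of both reactions. That is next to an atom whose bonds change, and on none of those atoms. In the methoxycarbonyloxy member, an oxygen ties that ring carbon to a carbonyl carbon that bears a methoxy group. In the propanoyl member, that ring carbon is bonded straight to a carbonyl carbon that bears an ethyl group.

In the solvent model no structure is relaxed again: reactants and products stand as optimised in the gas phase; lower means further towards the negative; at 1.0 kcal/mol or less apart, two reaction energies are too close to call; the reaction energies compared are electronic ones, from the single level B3LYP-D3(BJ)/def2-SVP; right-hand side less left-hand side, taken between the reactant and the product, each at its lowest located minimum: that is either member's reaction energy. For the reaction energy in the gas phase the calculation returns -23.3 kcal/mol for the methoxycarbonyloxy member and -19.5 kcal/mol for the propanoyl member; the methoxycarbonyloxy member's reaction energy is the lower of the two, by 3.8 kcal/mol. Taken in a conductor-like polarizable continuum model of toluene, the reaction energy is -22.9 kcal/mol in the methoxycarbonyloxy member's case and -20.2 kcal/mol in the propanoyl member's, so that the methoxycarbonyloxy member lies 2.7 kcal/mol lower. The propanoyl member's reaction energy less the methoxycarbonyloxy member's equals the energy of an exchange on paper, in which the propanoyl member's reaction runs forwards and the methoxycarbonyloxy member's backwards. From the gas phase to the conductor-like model of toluene, +0.4 kcal/mol is the shift of the methoxycarbonyloxy member's reaction energy and -0.7 kcal/mol that of the propanoyl member's; the difference was +3.8 kcal/mol and becomes +2.7 kcal/mol: a change of 1.1 kcal/mol. The count for this class covers 178 pairs built from 132 reactions: this change of medium shifts a reaction energy by 0.7 kcal/mol and the difference within a pair by 0.2 kcal/mol, median sizes; in eight pairs out of ten the difference changes by at most 0.5 kcal/mol; 67 pairs can be ranked in the gas phase, and in the conductor-like model of toluene the ranking is unchanged in 53, reversed in none and lost, as too close, in 14; this pair is one of the pairs counted for the class. For a pair of the class that was not counted, no correction is applied: the difference in the gas phase is taken over in the conductor-like model of toluene, and eight times out of ten that misses by 0.5 kcal/mol or less; the lower member stays the lower in 53 of 67 pairs that can be ranked; a difference changes by 0.2 kcal/mol in the median, a reaction energy on its own shifts by 0.7 kcal/mol: at least twice as much; the 0.5 kcal/mol reflects how the differences scatter, not how accurate the continuum model is. This pair's own difference changes by 1.1 kcal/mol between the two settings, outside the rule's 0.5 kcal/mol; and the methoxycarbonyloxy member keeps the lower reaction energy from the gas phase to the conductor-like model of toluene.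

How often such an estimate holds was counted on some computed cases of the class; for further cases it may hold less often.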